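Which bonds do I have to make and break in `c1ccc([N+:4](=[CH2:5])[O-:2])cc1.C=CC[CH:8]=[CH2:9]>>C=CC[C@H:8]1[CH2:5][N:4](c2ccccc2)[O:2][CH2:9]1`? I make two: C5-C8 and O2-C9. I break none outright. C5-N4 drops to a single bond. C8-C9 drops to a single bond. O2 and C5 both sit on N4, and N4 carries the phenyl ring. C8 carries the allyl group, whose own double bond stays as drawn. The product holds a ring of five atoms: C8, C5, N4, O2 and C9.

As drawn, from left to right, this step is a 1,3-dipolar cycloaddition of a nitrone to an alkene.

I follow the exo saddle point, where the reacting atoms form a ring of five. Its geometry and the minima on both sides were optimised at B3LYP-D3(BJ)/def2-SVP. Every other level is a single point on those structures. Here the level is B3LYP-D3(BJ)/def2-SVP in the gas phase, energies are told in electronic energy and a barrier is measured from the separated molecules, save where something else is named. Now I put my questions. What does each other level do to the barrier? How high is the barrier at each of them? What happens to the reaction energy?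

I start with the shifts, and I keep the basis set for my opening move. Set against B3LYP-D3(BJ)/def2-SVP, B3LYP/def2-SVP//B3LYP-D3(BJ)/def2-SVP raises the barrier, counted from the separated molecules, by 8.0 kcal/mol; both barriers are in electronic energy in the gas phase. Now I swap the basis set. Set against B3LYP-D3(BJ)/def2-SVP, B3LYP-D3(BJ)/6-31G(d)//B3LYP-D3(BJ)/def2-SVP moves the barrier, counted from the separated molecules, by 0.3 kcal/mol: the two values count as about the same; both barriers are in electronic energy in the gas phase. I swap it once again. Set against B3LYP-D3(BJ)/def2-SVP, B3LYP-D3(BJ)/def2-TZVP//B3LYP-D3(BJ)/def2-SVP raises the barrier, counted from the separated molecules, by 4.5 kcal/mol; both barriers are in electronic energy in the gas phase. I keep that basis set and change the functional. Set against B3LYP-D3(BJ)/def2-SVP, M06-2X/def2-TZVP//B3LYP-D3(BJ)/def2-SVP raises the barrier, counted from the separated molecules, by 6.1 kcal/mol; both barriers are in electronic energy in the gas phase. I finish the shifts back on the opening basis set, with one more functional. Set against B3LYP-D3(BJ)/def2-SVP, PBE0-D3(BJ)/def2-SVP//B3LYP-D3(BJ)/def2-SVP lowers the barrier, counted from the separated molecules, by 1.3 kcal/mol; both barriers are in electronic energy in the gas phase.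

Now I want the barriers themselves, in the same order of levels. Level after level on the same structures (the saddle point and the minima on both sides, from B3LYP-D3(BJ)/def2-SVP), the barrier in electronic energy above the separated molecules in the gas phase reads 4.9 kcal/mol at B3LYP-D3(BJ)/def2-SVP, 12.9 kcal/mol at B3LYP/def2-SVP, 4.6 kcal/mol at B3LYP-D3(BJ)/6-31G(d), 9.4 kcal/mol at B3LYP-D3(BJ)/def2-TZVP, 11.0 kcal/mol at M06-2X/def2-TZVP and 3.6 kcal/mol at PBE0-D3(BJ)/def2-SVP.

I turn to the reaction energies and keep that order. I begin with a reaction energy that comes to -37.9 kcal/mol in electronic energy between the separate, relaxed molecules of the two sides at B3LYP-D3(BJ)/def2-SVP in the gas phase. Then comes a reaction energy that comes to -28.8 kcal/mol in electronic energy between the separate, relaxed molecules of the two sides at B3LYP/def2-SVP//B3LYP-D3(BJ)/def2-SVP in the gas phase. Next I note a reaction energy that comes to -39.2 kcal/mol in electronic energy between the separate, relaxed molecules of the two sides at B3LYP-D3(BJ)/6-31G(d)//B3LYP-D3(BJ)/def2-SVP in the gas phase. I write down a reaction energy that comes to -30.1 kcal/mol in electronic energy between the separate, relaxed molecules of the two sides at B3LYP-D3(BJ)/def2-TZVP//B3LYP-D3(BJ)/def2-SVP in the gas phase. Then I have a reaction energy that comes to -39.2 kcal/mol in electronic energy between the separate, relaxed molecules of the two sides at M06-2X/def2-TZVP//B3LYP-D3(BJ)/def2-SVP in the gas phase. I close with a reaction energy that comes to -45.8 kcal/mol in electronic energy between the separate, relaxed molecules of the two sides at PBE0-D3(BJ)/def2-SVP//B3LYP-D3(BJ)/def2-SVP in the gas phase.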